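`CC(C)(C)[CH2:7][CH2:6][O:5][C:2](C(F)(F)F)=[O:1]>>CC(C)(C)[CH:7]=[CH2:6].FC(F)(F)[C:2](=[O:5])[OH:1]`

`FC(F)(F)[C:2](=[O:1])[O:5][CH2:6][CH2:7]CCl>>FC(F)(F)[C:2]([OH:1])=[O:5].ClC[CH:7]=[CH2:6]`

Read from left to right, both reactions drawn here are of one class: each is an ester pyrolysis (syn elimination of an acid from a carboxylic or carbonic ester).

The single change between the two structures lies on C7: in the 3,3-dimethylbutyl member this carbon carries a tert-butyl group, in the 3-chloropropyl member a chloromethyl group. Each molecule is an ester of trifluoroacetic acid. C2 bears the trifluoromethyl group, a double bond to O1 and a single bond to O5, and O5 is joined to the methylene carbon C6. C6 is bonded to C7, a second methylene carbon, and H7 is one of the two hydrogens on C7. In both reactions the H7-O1 bond forms, while the H7-C7 and C6-O5 bonds break. C7-C6 rises to a double bond, O5-C2 rises to a double bond, and C2-O1 drops to a single bond. At the transition state the reacting atoms O1, C2, O5, C6, C7 and H7 form a ring of six atoms. The changed group therefore stands directly on a reacting atom, the carbon that gives up H7, and its own bonds are not among those that change. In the 3-chloropropyl member the chlorine sits on the carbon attached to C7, outside the ring. The 3,3-dimethylbutyl member gives an alkene with the tert-butyl group on C7, the 3-chloropropyl member gives allyl chloride, and each also gives trifluoroacetic acid, in which O1 carries the former H7.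

The energies in both media rest on the geometries optimised in the gas phase; all barriers here are electronic energies from one level, B3LYP-D3(BJ)/def2-SVP; at 1.0 kcal/mol or less a gap counts as too close to call; the zero of both barriers is the reactant at its lowest located minimum. For the 3,3-dimethylbutyl member the barrier in the gas phase is 46.7 kcal/mol, for the 3-chloropropyl member it is 47.5 kcal/mol, a gap of 0.8 kcal/mol: too close to call. The 3,3-dimethylbutyl member comes to a barrier of 44.7 kcal/mol in a conductor-like polarizable continuum model of acetonitrile, the 3-chloropropyl member to one of 46.1 kcal/mol, a gap of 1.4 kcal/mol with the 3,3-dimethylbutyl member as the lower. Between the gas phase and the conductor-like model of acetonitrile the two barriers move by -2.0 kcal/mol (the 3,3-dimethylbutyl member) and -1.4 kcal/mol (the 3-chloropropyl member); taken as the 3-chloropropyl member's barrier less the 3,3-dimethylbutyl member's, the gap is +0.8 kcal/mol in the gas phase and +1.4 kcal/mol in the conductor-like model of acetonitrile, a move of 0.6 kcal/mol. Over 157 counted pairs, made of 169 reactions of this class, a single barrier moves by a median of 0.6 kcal/mol, the gap of a pair by a median of 0.6 kcal/mol, signs left aside; eight of ten gaps keep within 1.4 kcal/mol; among the 105 pairs with a called gap in the gas phase the order is the same in the conductor-like model of acetonitrile for 99, the other way round for none and too close to call for 6; this pair is one of those counted. Should a further pair of this class come up, the gap in the gas phase carries over to the conductor-like model of acetonitrile as it is, within 1.4 kcal/mol in eight cases of ten; against a gap's 0.6 kcal/mol, a barrier's own median move is 0.6 kcal/mol: no more; these numbers are on the change of medium alone, not on how true the continuum model is. For this pair the gap's move is 0.6 kcal/mol: within the 1.4 kcal/mol of eight in ten; and an order that cannot be called in the gas phase is called in the conductor-like model of acetonitrile: the lower barrier is the 3,3-dimethylbutyl member's.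

How often such an estimate holds was counted on some computed cases of the class; for further cases it may hold less often.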